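Exam question: in `O=C1CC[N+:2](=[CH2:7])[N-:9]1.Fc1cc(F)cc(C[C:8]#[CH:4])c1>>O=C1CC[N:2]2[CH2:7][C:8](Cc3cc(F)cc(F)c3)=[CH:4][N:9]12`, which bonds have to be made and broken, and what stands at the reacting atoms on each side?

As drawn, from left to right, this step is a 1,3-dipolar cycloaddition of an azomethine imine to an alkyne.

The bonds to be made are C7-C8 and N9-C4. Nothing comes apart: C7-N2 drops to a single bond, and C8-C4 drops from a triple to a double bond.

The molecule `[CH2:7]=[N+:2]1CCC(=O)[N-:9]1` is built on a five-membered ring of two adjacent nitrogen atoms, two methylene carbons and a carbonyl carbon. N2 carries a formal positive charge and a double bond to C7, a methylene carbon outside the ring. N9 carries a formal negative charge and is bonded to N2 and to the carbonyl carbon.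

The other molecule, `[CH:4]#[C:8]Cc1cc(F)cc(F)c1`, is an alkyne with one hydrogen on C4. C8 bears a methylene group, which links it to a benzene ring with fluorine atoms at both positions meta to that link.

The product, `O=C1CC[N:2]2[CH2:7][C:8](Cc3cc(F)cc(F)c3)=[CH:4][N:9]12`, has no formal charges. It holds two five-membered rings that share the bond between the nitrogen atoms. The new ring runs from N2 through C7, C8 and C4 to N9. C7 is bonded to N2 and C8 and bears two hydrogens. C8 has three carbon neighbours: C7, C4 and the methylene group of the side chain. C4 bears one hydrogen and is bonded to N9. N9 has three neighbours: N2, the carbonyl carbon and C4.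

The comparison is of electronic energies in the gas phase; by reaction energy is meant the difference between the separate, relaxed molecules of the two sides; both levels are run on one set of geometries, from B3LYP-D3(BJ)/def2-SVP.

The reaction energy of this step is -54.3 kcal/mol at B3LYP/def2-SVP, -61.8 kcal/mol at B3LYP-D3(BJ)/def2-SVP: the reaction energy shifts by -7.5 kcal/mol.

For this class (448 counted steps), shifts run from -9.6 kcal/mol to -6.9 kcal/mol in eight cases of ten, with a median of -8.1 kcal/mol; this step is among those counted and lies inside that span.

With a further step of this class in hand, the reaction energy at B3LYP-D3(BJ)/def2-SVP is estimated as the one at B3LYP/def2-SVP less 8.1 kcal/mol, give or take 1.5 kcal/mol, as far as that span reaches from the median; what the margin covers is the shift's spread among the counted steps, not the error of either level.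

This step by the rule: -54.3 kcal/mol less 8.1 kcal/mol comes to -62.4 kcal/mol; the value computed at B3LYP-D3(BJ)/def2-SVP is -61.8 kcal/mol, a gap of 0.6 kcal/mol, inside the margin; without the median shift the two values lie 7.5 kcal/mol apart.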